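Start with the frontier orbitals of the two molecules in `CC[N+:3](=[CH2:8])[O-:7].CS(=O)(=O)[C:2]#[N:9]>>CC[N:3]1[CH2:8][N:9]=[C:2](S(C)(=O)=O)[O:7]1`. Partner A is `[CH2:8]=[N+:3]([O-:7])CC`, which bears N3, O7 and C8, and partner B is `CS(=O)(=O)[C:2]#[N:9]`, which bears C2 and N9. Partner A has the HOMO of partner A at -6.1 eV at B3LYP-D3(BJ)/def2-SVP and the LUMO of partner A at -0.7 eV at B3LYP-D3(BJ)/def2-SVP. Partner B has the HOMO of partner B at -9.2 eV at B3LYP-D3(BJ)/def2-SVP and the LUMO of partner B at -1.3 eV at B3LYP-D3(BJ)/def2-SVP. Which filled orbital faces which empty one across the narrower gap? The gap from the HOMO of partner B to the LUMO of partner A at B3LYP-D3(BJ)/def2-SVP, 8.5 eV, is larger than the gap from the HOMO of partner A to the LUMO of partner B at B3LYP-D3(BJ)/def2-SVP, 4.8 eV.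

The step drawn here, read from left to right, is a 1,3-dipolar cycloaddition of a nitrone to a nitrile.

What does the drawing ask of the atoms? In partner A, C8 is a methylene end doubly bound to N3. N3 carries the ethyl group and a formal positive charge, and O7, attached to N3, carries a formal negative charge. In partner B, C2 is triply bound to N9 and bears the methylsulfonyl group. Two bonds form: C8 joins N9, and O7 joins C2. The atoms C8, N9, C2, O7 and N3 thereby close a five-membered ring, drawn in the product `CC[N:3]1[CH2:8][N:9]=[C:2](S(C)(=O)=O)[O:7]1`. C8-N3 drops to a single bond, and N9-C2 drops to a double bond.

How long are the new contacts at the saddle point? The optimised structure has C8-N9 at 2.11 Å and O7-C2 at 1.78 Å at the transition state. For comparison, the finished ring has C8-N9 at 1.47 Å at the product end of the path and O7-C2 at 1.35 Å.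

How far has each bond come in electronic terms? Here, by bond order is meant the Wiberg bond order in the IAO basis, by charge the IAO charge, at B3LYP-D3(BJ)/def2-SVP. The two new contacts show a bond order of 0.36 for C8-N9 at the transition state and a bond order of 0.50 for O7-C2. C8-N9 has covered 35% of the way to its product bond order, and O7-C2 has covered 45% of the way to its product bond order. The bonds of the old framework show a bond order of 1.44 for C8-N3, a bond order of 2.40 for N9-C2 and a bond order of 1.10 for N3-O7.

Where on the way from reactants to product does this point lie? On average the two forming bonds stand at 40% of their change in bond order. This is an early transition state, and along the path the bonds change in one stage.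

What does it cost to bring each partner into this shape? For the energies that come now, energies are given in electronic energy at ωB97M-V/def2-TZVP//B3LYP-D3(BJ)/def2-SVP in the gas phase, unless something else is named, and a barrier is counted from the separated molecules. The electronic distortion energy of partner A at B3LYP-D3(BJ)/def2-SVP in the gas phase, 18.9 kcal/mol, is larger than that of partner B, 8.4 kcal/mol. Against this cost stands an electronic interaction energy of -29.4 kcal/mol between the two distorted partners at the transition state at B3LYP-D3(BJ)/def2-SVP in the gas phase.

How high is the pass, then? The calculation places the saddle point at a barrier of 3.7 kcal/mol in electronic energy above the separated molecules at ωB97M-V/def2-TZVP//B3LYP-D3(BJ)/def2-SVP in the gas phase.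

And where does the step end? Beyond the pass lies the ring, with a reaction energy in electronic energy between the separate, relaxed molecules of the two sides at ωB97M-V/def2-TZVP//B3LYP-D3(BJ)/def2-SVP in the gas phase that comes to -34.2 kcal/mol.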